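`C[C:5]1([CH:4](O)[CH3:3])[N:9]=[N:6]1`

Let us take this case slowly, and you begin by tracing the ring in which the bonds change. Start at H3, go to C3, then to C4, then to C5, then to N6, and close the loop from N6 to H3: five atoms. The reactant is `C[C:5]1([CH:4](O)[CH3:3])[N:9]=[N:6]1`. C5 is a member of a small ring with N9 and N6, and those two nitrogens are drawn with a double bond between them. C5 also carries a methyl group and C4. C4 bears the hydroxyl group and the methyl carbon C3, and H3 is one of the hydrogens on C3.

What do the products ask of this skeleton? They are `C[C:5]1=[N:9][NH:6]1` and `O[CH:4]=[CH2:3]`. N6-H3 forms. C3-H3 breaks. C5-C4 breaks, so the molecule falls into two fragments. C4-C3 rises to a double bond in the fragment that keeps the hydroxyl group. C5-N9 rises to a double bond, and N9-N6 drops to a single bond, so the three-membered ring stays a ring and the double bond moves within it.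

Now you have the open questions. Do these changes come in one stage or in several? Where on the path does the transition state lie? Which bonds have come further there? How high is the barrier?

Two conventions are needed for what comes next. On the wording, by bond order is meant the Wiberg bond order in the IAO basis, by charge the IAO charge. On the energies, what follows is electronic energy at B3LYP-D3(BJ)/def2-SVP in the gas phase wherever nothing else is named, with each barrier counted from the minimum at the reactant end of the path.

Take the course of the path as a whole: along the path the bonds change in one stage.

Now walk along it from the reactant end. Look at the distance between H3 and N6, at the grip of C3 on H3, and at the bond that ties C4 to the small ring. The calculation gives that at 3% of the stretch of the path in which the bonds change the electronic energy at B3LYP-D3(BJ)/def2-SVP in the gas phase is 15.0 kcal/mol above the minimum at the reactant end of the path, with N6-H3 at 1.84 Å (bond order 0.05), C3-H3 at 1.09 Å (0.91), C5-C4 at 1.68 Å (0.90).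

Where do you look next? Keep your eye on the same three bonds and go on to the top of the profile. Where is that top? The calculation finds that the transition state lies at 53% of the stretch of the path in which the bonds change. There, at 53% of the stretch of the path in which the bonds change the electronic energy at B3LYP-D3(BJ)/def2-SVP in the gas phase is 65.9 kcal/mol above the minimum at the reactant end of the path, with N6-H3 at 1.14 Å (bond order 0.68), C3-H3 at 1.60 Å (0.24), C5-C4 at 2.07 Å (0.41).

How does that place the saddle point between the two ends? By the calculation, judged by how far the bond changes have come, the transition state is late.

Which of the three bonds has come further at that point? For the new bond to nitrogen, N6-H3 is further along than C5-C4 at the transition state. For the bond from carbon to hydrogen, at the transition state, C3-H3 is further along than C5-C4.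

That leaves the height. For the path itself the calculation gives a barrier of 65.9 kcal/mol in electronic energy above the minimum at the reactant end of the path at B3LYP-D3(BJ)/def2-SVP in the gas phase. On the same geometries the second level gives a barrier of 74.8 kcal/mol in electronic energy above the minimum at the reactant end of the path at ωB97M-V/def2-TZVP//B3LYP-D3(BJ)/def2-SVP in the gas phase.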